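What goes on in this step, and how high is its barrier: `C1c2c(ccc(c2OC)C(=O)[C@H](C[CH:5]=[CH2:2])c2cc(OC)c(cc2)OC)OC(C)(C)C=1.C1(CCCCC1)[C:9]#[N+:6][O-:1]>>[N:6]1=[C:9](C2CCCCC2)[CH2:2][C@H:5]([O:1]1)C[C@H](c1ccc(c(OC)c1)OC)C(=O)c1ccc2OC(C=Cc2c1OC)(C)C`?

The bonds to make are C2-C9 and C5-O1. No bond has to break as drawn. C2-C5 is a double bond in the reactant and turns into a single bond in the product. C9-N6 is drawn triple in the nitrile oxide and double in the product. This is a cycloaddition of a nitrile oxide to a terminal alkene. The product carries a new five-membered ring.

Look at what sits on those atoms. C2 and C5 belong to the substrate, C9 and O1 to the cyclohexyl nitrile oxide. C2 is the terminal methylene of the alkene. C5 carries a methylene link to the stereocentre that bears the ketone and the dimethoxyphenyl ring. C9 carries the cyclohexyl group, N6 bears a formal positive charge and O1 a formal negative one.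

How long are the new bonds at the saddle point, how far have the old ones changed there, and which partner gives up charge? The origin of geometries and energies is the neural network potential OrbMol v2. The potential mimics ωB97M-V with def2-TZVPD. Energies and geometries both carry a correction from a small network trained on similar steps at the potential's target DFT level.

The computed structure has lengths of 2.17 Å for C2-C9 and 2.29 Å for C5-O1 in the transition structure. For comparison, the computation gives C2-C9 measuring 1.50 Å at the product end of the path and C5-O1 at 1.45 Å at the path's end. For the next numbers, GFN2-xTB gave charges and Wiberg bond orders. The new bonds show a C2-C9 bond order of 0.27 at the transition state and a C5-O1 bond order of 0.18. The alkene and nitrile oxide bonds stand at a C2-C5 bond order of 1.69, a C9-N6 bond order of 2.10 and an N6-O1 bond order of 1.35. As for charge, the substrate has given up electron density at the transition state, and the cyclohexyl nitrile oxide has taken up electron density at the transition state.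

How high does the barrier lie, and where does the step finish? As for energies, gas-phase electronic energy is meant, measured from the isolated molecules. The computation shows a barrier of 9.3 kcal/mol. Across the whole step stands a -54.6 kcal/mol reaction energy between the separated, relaxed molecules of the two sides. A single starting conformer stands behind the barrier.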